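For the step `C#[C:4][CH:9](C)[NH:5]C=O>>C/[C-:9]=[NH+:5]/C=O.C#[CH:4]`, in which one molecule splits into two, which bonds change, and how far apart do the barriers from two kinds of calculation lie?

C4-H9 has to be made, C9-H9 and C9-C4 have to be broken, and C9-N5 rises to a double bond. What changes in this step is this: a carbon-hydrogen bond forms, a carbon-carbon bond breaks, a carbon-hydrogen bond breaks and a carbon-nitrogen single bond becomes a double bond; the class of this step holds steps that start from one molecule, taken from two public data sets and computed anew, that share one pattern of such changes with it. The sorting looks at the changing bonds and at which of them share an atom, at nothing beyond in the molecule; the members hold up to 10 non-hydrogen atoms.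

The reactant `C#[C:4][CH:9](C)[NH:5]C=O` is a formamide whose nitrogen, N5, bears a hydrogen, the formyl group and C9. C9 is a saturated carbon carrying four different substituents: H9, a methyl group, N5 and the ethynyl group. That group is attached through C4, the inner carbon of the carbon-carbon triple bond, and its outer carbon bears a hydrogen. H9 leaves C9 and ends on C4, and the ethynyl group departs with it as ethyne, `C#[CH:4]`, in which C4 now bears the former H9. In the other product, `C/[C-:9]=[NH+:5]/C=O`, C9 bears the methyl group and the double bond to N5, with a formal negative charge on C9 and a formal positive charge on N5. The three bonds that form and break join C4, C9 and H9 in pairs. At the saddle point three of the four named atoms form a ring, and N5 lies outside it.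

Barriers from the minimum at the reactant end of the path, in electronic energy, in the gas phase, on geometries optimised at B3LYP-D3(BJ)/def2-SVP. From B3LYP-D3(BJ)/def2-SVP to ωB97M-V/def2-TZVP this step's barrier goes from 86.5 kcal/mol to 89.6 kcal/mol: by +3.1 kcal/mol. For that change the class's median is +5.3 kcal/mol over 94 steps computed alike; eight of ten lie between +0.8 kcal/mol and +9.3 kcal/mol; this step lies inside that span. What to allow for on a next step of this class computed alike: 4.5 kcal/mol around the barrier at B3LYP-D3(BJ)/def2-SVP with the class's median added, as in eight of ten or more of these steps. If nothing is added, this step's barrier at B3LYP-D3(BJ)/def2-SVP is 3.1 kcal/mol off the one at ωB97M-V/def2-TZVP; with the median added the sum reads 91.8 kcal/mol and misses by 2.2 kcal/mol: within the allowance. This step belongs to the 94 steps counted.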